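Start from `C1COC(/[CH:1]=[S+:2]/[O-:3])O1.CC(C)(C)[C:7]#[CH:6]>>CC(C)(C)[C:7]1=[CH:6][O:3][S:2][C@@H:1]1C1OCCO1` and read off the bonds, class. C1-C7 and O3-C6 have to be made, and those are the two new bonds of this step. What has to be broken? Outright, nothing: C1-S2 drops to a single bond and C7-C6 drops from a triple bond to a double bond, so each of these pairs of atoms stays joined.

Now look at the two reactants in turn. On the left you have a chain of three atoms, C1, S2 and O3. C1 carries one hydrogen and the dioxolane ring, a five-membered ring with two oxygens, attached through its carbon between those oxygens. S2 is drawn with a positive charge and O3 with a negative one. The other reactant is an alkyne, with a terminal hydrogen on C6 and a tert-butyl group on C7.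

Which end of the chain goes to which end of the alkyne? The product answers that. C1 is joined to C7, the carbon with the tert-butyl group, and O3 is joined to C6, the carbon with the hydrogen. The two ends of the chain thus meet the two alkyne carbons, and a five-membered ring closes, running through C1, S2, O3, C6 and C7 and back to C1.

What does the product look like? S2 keeps both its neighbours, C1 and O3, and the formal charges of the chain are gone from the drawing. C6 and C7 keep a double bond between them inside the ring. C1 is now a stereocentre with four different groups, namely hydrogen, S2, C7 and the dioxolane ring, and the product is drawn as one configuration.

And the transition state between these structures? At the saddle point the reacting atoms form a ring of five atoms, C1, S2, O3, C6 and C7. Neither the dioxolane ring nor the tert-butyl group has a bond that changes in this step.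

Each number in a solvent rests on single points at the gas-phase geometries, in electronic energy at B3LYP-D3(BJ)/def2-SVP, and is set against the gas phase; the barrier is counted from the complex of the two partners; up to 0.5 kcal/mol counts as about the same. For this step the calculation finds a barrier of 21.2 kcal/mol in the gas phase. In the conductor-like model acetonitrile raises the barrier by 1.4 kcal/mol and toluene raises it by 0.7 kcal/mol. In SMD acetonitrile raises the barrier by 0.6 kcal/mol and toluene raises it by 0.2 kcal/mol: the second counts as about the same as in the gas phase. The two continuum models part most for acetonitrile: SMD gives a barrier 0.8 kcal/mol lower than the conductor-like model. Charges are IAO charges. The labelled atoms are C1, S2 and O3 of the three-atom chain and C6 and C7 of the alkyne, and at them C1-C7 and O3-C6 form, C1-S2 drops to a single bond and C7-C6 drops to a double bond. The labelled atoms bear 0.53 e less charge, whatever its sign, at the transition state than at the reactant end of the path. In every 100 steps computed alike whose labelled atoms bear over 0.10 e less charge, signs aside, at the transition state, acetonitrile in the conductor-like model lowers the barrier in 31, raises it in 34 and leaves it about the same in 35: this step belongs to the 34 with the higher barrier; in SMD acetonitrile raises this step's barrier. Oxidised sulfur needs a larger basis than def2-SVP. This step's gas-phase barrier is better taken from ωB97M-V/def2-TZVP, which on the same geometries gives 29.9 kcal/mol.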